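Notes to self on the cycloaddition `CC(=O)[C:1]#[N+:4][O-:8].CC(=O)[C:5](C)=[CH2:6]>>CC(=O)[C:1]1=[N:4][O:8][C@:5](C)(C(C)=O)[CH2:6]1`. Start with what sits where. In `CC(=O)[C:1]#[N+:4][O-:8]` the carbon C1 carries an acetyl group on one side and is triply bonded to N4 on the other; N4 has the formal positive charge and O8 the formal negative one. In `CC(=O)[C:5](C)=[CH2:6]` the alkene carbon C5 carries both a methyl group and an acetyl group, while C6 is a plain methylene end. So each partner has a ketone directly next to a reacting atom.

From the drawn product `CC(=O)[C:1]1=[N:4][O:8][C@:5](C)(C(C)=O)[CH2:6]1`: C1-C6 forms and O8-C5 forms. C1-N4 drops to a double bond, and C6-C5 drops to a single bond. The product ring has five members, and C5 becomes a stereocentre bearing methyl, acetyl, O8 and C6. At the saddle point the reacting atoms form a ring of five atoms as well.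

The saddle point and the minima on both sides were optimised at B3LYP-D3(BJ)/def2-SVP in the gas phase; every other level is a single point on those structures. Questions to keep open: how high is the barrier at the geometry's own level? What does each other level give for it? What does each give for the reaction energy?

Convention for these notes: unless something else is named, an energy here is an electronic energy at B3LYP-D3(BJ)/def2-SVP in the gas phase, and a barrier is counted from the separated molecules.

Barriers. At the geometry's own level the calculation gives a barrier in electronic energy above the separated molecules at B3LYP-D3(BJ)/def2-SVP in the gas phase that comes to 4.9 kcal/mol. Keeping the same functional name and changing the basis set, there is a barrier in electronic energy above the separated molecules at B3LYP-D3(BJ)/6-31G(d)//B3LYP-D3(BJ)/def2-SVP in the gas phase that comes to 4.0 kcal/mol. With the triple-zeta set I get a barrier in electronic energy above the separated molecules at B3LYP-D3(BJ)/def2-TZVP//B3LYP-D3(BJ)/def2-SVP in the gas phase that comes to 8.5 kcal/mol. Next in line is a barrier in electronic energy above the separated molecules at PBE0-D3(BJ)/def2-SVP//B3LYP-D3(BJ)/def2-SVP in the gas phase that comes to 5.3 kcal/mol. Then comes a barrier in electronic energy above the separated molecules at M06-2X/6-31G(d)//B3LYP-D3(BJ)/def2-SVP in the gas phase that comes to 9.0 kcal/mol. The final entry is a barrier in electronic energy above the separated molecules at ωB97X-D/6-311+G(d,p)//B3LYP-D3(BJ)/def2-SVP in the gas phase that comes to 10.3 kcal/mol.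

Reaction energies, same order of levels. The optimised structures yield a -47.0 kcal/mol reaction energy in electronic energy between the separate, relaxed molecules of the two sides at B3LYP-D3(BJ)/def2-SVP in the gas phase. The second entry is a -50.1 kcal/mol reaction energy in electronic energy between the separate, relaxed molecules of the two sides at B3LYP-D3(BJ)/6-31G(d)//B3LYP-D3(BJ)/def2-SVP in the gas phase. The third is a -42.4 kcal/mol reaction energy in electronic energy between the separate, relaxed molecules of the two sides at B3LYP-D3(BJ)/def2-TZVP//B3LYP-D3(BJ)/def2-SVP in the gas phase. After that stands a -53.8 kcal/mol reaction energy in electronic energy between the separate, relaxed molecules of the two sides at PBE0-D3(BJ)/def2-SVP//B3LYP-D3(BJ)/def2-SVP in the gas phase. The single point that comes next has a -57.5 kcal/mol reaction energy in electronic energy between the separate, relaxed molecules of the two sides at M06-2X/6-31G(d)//B3LYP-D3(BJ)/def2-SVP in the gas phase. The list closes with a -51.4 kcal/mol reaction energy in electronic energy between the separate, relaxed molecules of the two sides at ωB97X-D/6-311+G(d,p)//B3LYP-D3(BJ)/def2-SVP in the gas phase.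

Now the shifts of the barrier against the geometry's own level, again in that order. Going from B3LYP-D3(BJ)/def2-SVP to B3LYP-D3(BJ)/6-31G(d)//B3LYP-D3(BJ)/def2-SVP, in electronic energy in the gas phase, moves the barrier, counted from the separated molecules, by 0.9 kcal/mol, which counts as about the same. Going from B3LYP-D3(BJ)/def2-SVP to B3LYP-D3(BJ)/def2-TZVP//B3LYP-D3(BJ)/def2-SVP, in electronic energy in the gas phase, raises the barrier, counted from the separated molecules, by 3.6 kcal/mol. Going from B3LYP-D3(BJ)/def2-SVP to PBE0-D3(BJ)/def2-SVP//B3LYP-D3(BJ)/def2-SVP, in electronic energy in the gas phase, moves the barrier, counted from the separated molecules, by 0.4 kcal/mol, which counts as about the same. Going from B3LYP-D3(BJ)/def2-SVP to M06-2X/6-31G(d)//B3LYP-D3(BJ)/def2-SVP, in electronic energy in the gas phase, raises the barrier, counted from the separated molecules, by 4.0 kcal/mol. Going from B3LYP-D3(BJ)/def2-SVP to ωB97X-D/6-311+G(d,p)//B3LYP-D3(BJ)/def2-SVP, in electronic energy in the gas phase, raises the barrier, counted from the separated molecules, by 5.3 kcal/mol.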